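`C[C:7](O[O:4][CH:8](C)C)=[O:9]`

Two bonds have to be made in this rearrangement, C7-O4 and C8-O9, and one bond, C8-O4, has to be broken. The starting material is the peroxy ester `C[C:7](O[O:4][CH:8](C)C)=[O:9]`. In it the carbonyl carbon C7 carries a methyl group, the carbonyl oxygen O9 and a peroxide chain whose outer oxygen, O4, holds the isopropyl carbon C8. In the product `C[C:7]1([O:9][CH:8](C)C)O[O:4]1` the isopropyl group stands on O9. O4 is now joined to C7, so a ring of three members closes, made of C7 and the two peroxide oxygens. The bond C7-O9 drops to a single bond as drawn. At the saddle point the reacting atoms C7, O4, C8 and O9 form a ring of four atoms. The whole labelled change is `C[C:7](O[O:4][CH:8](C)C)=[O:9]>>C[C:7]1([O:9][CH:8](C)C)O[O:4]1`.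

The saddle point and the minima on both sides of it were optimised at B3LYP-D3(BJ)/def2-SVP in the gas phase; every other level treated below is a single point on those structures. Three questions are then open for this case. What does the dispersion term contribute to the barrier? What does each change of level do to it? How high is the barrier at each level?

A convention is needed before any energy is quoted: unless something else is named, an energy here is an electronic energy at B3LYP-D3(BJ)/def2-SVP in the gas phase, and a barrier is counted from the minimum at the reactant end of the path.

The dispersion term can be taken alone, as the difference between two calculations that share everything else: at B3LYP-D3(BJ)/def2-SVP, in electronic energy, the D3(BJ) dispersion term moves the barrier, counted from the minimum at the reactant end of the path, by 0.8 kcal/mol, which counts as about the same. The two remaining levels differ from the geometry's own level in two respects at once, and the shifts refer to the pair of changes as a whole. For the one, going from B3LYP-D3(BJ)/def2-SVP to M06-2X/def2-TZVP//B3LYP-D3(BJ)/def2-SVP, in electronic energy in the gas phase, raises the barrier, counted from the minimum at the reactant end of the path, by 4.5 kcal/mol. For the other, going from B3LYP-D3(BJ)/def2-SVP to ωB97M-V/def2-TZVP//B3LYP-D3(BJ)/def2-SVP, in electronic energy in the gas phase, raises the barrier, counted from the minimum at the reactant end of the path, by 1.2 kcal/mol. These shifts describe this one saddle point and these levels only.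

With the shifts stated, the barriers themselves can be set out in the same order: keeping the structures of the saddle point and of the minima on both sides as B3LYP-D3(BJ)/def2-SVP gave them, the barrier in electronic energy above the minimum at the reactant end of the path in the gas phase is 78.0 kcal/mol at B3LYP-D3(BJ)/def2-SVP, 78.8 kcal/mol at B3LYP/def2-SVP, 82.6 kcal/mol at M06-2X/def2-TZVP and 79.3 kcal/mol at ωB97M-V/def2-TZVP.

The reaction energies are a separate matter, referring to the two minima alone. The geometry's own level yields a reaction energy in electronic energy between the minima at the two ends of the path at B3LYP-D3(BJ)/def2-SVP in the gas phase that comes to 19.7 kcal/mol. With the dispersion term left out, the calculation finds a reaction energy in electronic energy between the minima at the two ends of the path at B3LYP/def2-SVP//B3LYP-D3(BJ)/def2-SVP in the gas phase that comes to 19.5 kcal/mol. The next single point has a reaction energy in electronic energy between the minima at the two ends of the path at M06-2X/def2-TZVP//B3LYP-D3(BJ)/def2-SVP in the gas phase that comes to 15.6 kcal/mol. The remaining single point returns a reaction energy in electronic energy between the minima at the two ends of the path at ωB97M-V/def2-TZVP//B3LYP-D3(BJ)/def2-SVP in the gas phase that comes to 16.7 kcal/mol.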